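`CC(=O)[CH:7]=[N+:4]=[N-:1].c1coc([C:6]#[N:9])n1>>CC(=O)[C@@H:7]1[N:4]=[N:1][N:9]=[C:6]1c1ncco1`

`CC(=O)[CH:7]=[N+:4]=[N-:1].COC[C:6]#[N:9]>>COC[C:6]1=[N:9][N:1]=[N:4][C@@H:7]1C(C)=O`

Taken from left to right as drawn, the one reaction is a 1,3-dipolar cycloaddition of a diazo compound to a cyano group and so is the other.

One group is changed between the two drawings: the substituent on C6 is oxazol-2-yl in the oxazol-2-yl member and methoxymethyl in the methoxymethyl member. The left-hand side of each reaction holds two molecules. One is the diazo compound, with an acetyl group on C7 and the atoms C7, N4 and N1 in a chain; N4 carries a formal plus charge and N1 a formal minus charge. The other is the partner whose cyano group is made up of C6 and N9. The right-hand side holds one molecule with a ring of five atoms, C7, N4, N1, N9 and C6, and both formal charges are gone. Two new bonds close that ring: C7-C6 forms and N1-N9 forms. C7-N4 drops to a single bond. The C6-N9 triple bond of the left-hand side is a double bond on the right-hand side. The changed group sits directly on C6 on both sides: on the cyano carbon at the left, on the ring carbon at the right. In the oxazol-2-yl member, C6 holds a separate ring of five atoms, bonded through the carbon between its oxygen and nitrogen. In the methoxymethyl member, C6 holds a methylene carbon, which carries the methoxy oxygen.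

The four numbers rest on the structures optimised in the gas phase; a difference of 1.0 kcal/mol or less is too close to call; above that, the lower reaction energy is the more negative or less positive one; either member's reaction energy is a difference between the separate, relaxed molecules of the two sides: right-hand side less left-hand side; the four reaction energies are electronic energies, computed at B3LYP-D3(BJ)/def2-SVP.

In the gas phase the reaction energy of the oxazol-2-yl member is -8.9 kcal/mol and that of the methoxymethyl member -6.2 kcal/mol: a difference of 2.7 kcal/mol, and the oxazol-2-yl member lies lower.

For the reaction energy in a conductor-like polarizable continuum model of toluene the calculation returns -9.0 kcal/mol for the oxazol-2-yl member and -5.2 kcal/mol for the methoxymethyl member: the oxazol-2-yl member is lower in reaction energy by 3.8 kcal/mol.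

The difference, the methoxymethyl member's reaction energy less the oxazol-2-yl member's, is itself a reaction energy: that of a formal exchange, the methoxymethyl member's reaction run forwards and the oxazol-2-yl member's run backwards.

Putting the conductor-like model of toluene in place of the gas phase shifts the oxazol-2-yl member's reaction energy by -0.1 kcal/mol and the methoxymethyl member's by +1.0 kcal/mol; the difference reads +2.7 kcal/mol in the gas phase and +3.8 kcal/mol in the conductor-like model of toluene and so changes by 1.1 kcal/mol.

The count for this class covers 47 pairs built from 39 reactions: one reaction energy shifts by 0.8 kcal/mol and a pair's difference by 0.5 kcal/mol (median sizes); in eight pairs out of ten the difference changes by 1.3 kcal/mol at most; a lower member can be named in the gas phase in 38 pairs: in the conductor-like model of toluene the same member is lower in 29, the other in none, and the call is too close in 9; this pair was itself counted.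

On a further pair from this class, carry the difference in the gas phase over unchanged; eight times out of ten the difference in the conductor-like model of toluene lies within 1.3 kcal/mol of that; in 29 of the 38 ranked pairs the lower member stays the same; for a single reaction energy the median shift is 0.8 kcal/mol, above the difference's 0.5 kcal/mol yet under two times that; the accuracy of the continuum model is not what these counts test.

This pair's own difference changes by 1.1 kcal/mol between the two settings, within the rule's 1.3 kcal/mol; the oxazol-2-yl member stays the lower member, in the gas phase and in the conductor-like model of toluene.

How often such an estimate holds was counted on some computed cases of the class; for further cases it may hold less often.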